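How high is the barrier for the step on the board, and how long is the new bond at the transition state?

Let us begin with what the forecaster could see, and what it could not. It had the structures, the bonds that change, the level and the medium, and it had no number from the calculation. Here is the reaction as drawn: `c1c(O)c2c(O/C(C2=O)=C\c2c(C)n(CCCN(C)C)c3[c:3]2[cH:7][c:1](cc3)OC)cc1O.[CH3:6]>>O(C)[C:1]1=CC=C2[C:3]([C@H:7]1[CH3:6])C(=C(N2CCCN(C)C)C)/C=C1\Oc2cc(O)cc(c2C1=O)O`. The drawing shows an addition of a small carbon radical to a ring carbon of a six-membered aromatic ring.

Read the drawing slowly. The substrate has a benzene ring fused to a five-membered ring that holds the nitrogen. That nitrogen carries a chain ending in a dimethylamino group. In the reacting ring, C7 bears a hydrogen and stands between C1, which carries the methoxy group, and the fusion carbon C3. In the product, C7 bears both that hydrogen and the methyl carbon C6.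

The forecaster reasoned that addition at C7 would break up the benzene-like ring and leave a delocalised radical. It thought the spin would land on C3 and spread into the five-membered ring and, mistakenly, onto the exocyclic alkene, which is only cross-conjugated with the radical, being attached to the middle carbon of an allyl unit that starts at C3. The forecaster argued from methyl addition to plain benzene as its reference. It reasoned that the extended conjugation it pictured here should lower that electronic barrier. It also reasoned that combining two species into one should cost free energy on top. The forecaster reasoned that the transition state should be early because the new carbon-carbon bond should pay for the lost benzene-like ring. It expected the forming bond to be long at the transition state.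

Now we can turn to the calculation. Barriers count from the separated molecules, as gas-phase free energy (298 K, 1 atm, low modes treated after Grimme). The neural network potential OrbMol v2 gave both energies and geometries.

You asked about the height, and the calculation arrives at an 18.9 kcal/mol barrier. The blind guess of 16.0 kcal/mol for the barrier was 2.9 kcal/mol too low. For the overall balance of the step, there is a reaction energy of -6.4 kcal/mol between the isolated, relaxed molecules of the two sides. The path was followed from one starting conformer.

Turn to the two ring bonds at C7, where the calculation shows C3-C7 of length 1.40 Å at the reactant end and a C1-C7 distance of 1.38 Å at the start of the path. The same pair then shows C3-C7 of length 1.42 Å at the transition state and a C1-C7 distance of 1.41 Å at the saddle point. Next come a C3-C7 distance of 1.50 Å at the end of the path and a C1-C7 distance of 1.51 Å at the path's end.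

For the new bond, the optimised structure shows C7-C6 of length 1.55 Å at the product end of the path. That same bond shows C7-C6 measuring 2.22 Å at the transition state. The forecast of 2.31 Å for C7-C6 turned out 0.09 Å too long. The potential imitates ωB97M-V/def2-TZVPD. To agree with DFT on steps of this kind, the energy of the separated reactants was raised by four tenths of a kcal/mol.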